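`C[C@H:9]1[CH:4]=[C:8](C(F)F)[CH2:2][N:1]=[N:7]1`

Bonds to track on this one: C9-N7, C2-N1, C9-C4, C8-C2, N1-N7 and C4-C8, all in `C[C@H:9]1[CH:4]=[C:8](C(F)F)[CH2:2][N:1]=[N:7]1>>C/[CH:9]=[CH:4]/[C:8](C(F)F)=[CH2:2].[N:1]#[N:7]`. The step drawn here, read from left to right, is a retro-Diels-Alder loss of dinitrogen from a 3,6-dihydropyridazine to a diene.

The two that have to break are C9-N7 and C2-N1. No pair of atoms that starts apart ends up bonded, so nothing forms from scratch; the other four bonds stay in place and change order.

The reactant `C[C@H:9]1[CH:4]=[C:8](C(F)F)[CH2:2][N:1]=[N:7]1` is a six-membered ring, and going round it reads C9, C4, C8, C2, N1, N7 and back to C9. It holds two double bonds, C4-C8 between two carbons and N1-N7 between the two nitrogens. Each nitrogen has one single bond to a ring carbon: N7 to C9, N1 to C2. Every bond of the ring is on the list of changes.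

Now what sits on each atom. C9 is a stereocentre carrying a methyl group and one hydrogen. C4 carries one hydrogen. C8 carries the difluoromethyl group and no hydrogen. C2 is a ring methylene with two hydrogens. The nitrogens carry nothing beyond their ring bonds.

With C9-N7 and C2-N1 gone, the nitrogens leave as dinitrogen `[N:1]#[N:7]`, and N1-N7 is now its triple bond. The open chain left behind is `[CH2:2]=[C:8](/[CH:4]=[CH:9]/C)C(F)F`. C9-C4 rises to a double bond, drawn trans, C8-C2 rises to a double bond, and C4-C8 drops to a single bond. C9 is no stereocentre any more, and C2 is now a methylene end.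

Barriers from the reactant at its lowest located minimum, in electronic energy, in the gas phase, on geometries optimised at B3LYP-D3(BJ)/def2-SVP. -1.8 kcal/mol: by so much this step's barrier moves from B3LYP-D3(BJ)/def2-SVP, 9.1 kcal/mol, to B3LYP-D3(BJ)/def2-TZVP, 7.3 kcal/mol. That move has a median of -1.7 kcal/mol in its class (326 steps computed alike) and runs from -2.0 kcal/mol to -1.2 kcal/mol in eight of ten: this step lies inside that span. A next step of this class computed alike: its barrier at B3LYP-D3(BJ)/def2-SVP plus the class's median, give or take 0.5 kcal/mol, is what to expect at B3LYP-D3(BJ)/def2-TZVP: it held in eight of ten or more of these steps. On this step itself 9.1 kcal/mol with the median added gives 7.4 kcal/mol, 0.1 kcal/mol from the 7.3 kcal/mol at B3LYP-D3(BJ)/def2-TZVP: within that allowance.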